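`C/[CH:9]=[C:5](O)/[N:2]=[C:6](\N)O`

You need four bonds in view, C6-C9, C5-C9, C5-N2 and C6-N2, in the reaction `C/[CH:9]=[C:5](O)/[N:2]=[C:6](\N)O>>C[CH:9]1[C:5](O)=[N:2][C:6]1(N)O`. The steps of one class all share one pattern of changing bonds between the same elements; in this step a carbon-carbon bond forms, a carbon-nitrogen single bond becomes a double bond, a carbon-carbon double bond becomes a single bond and a carbon-nitrogen double bond becomes a single bond; the members are steps that start from one molecule, taken from a public data set and computed anew. Of a structure only the changing bonds, and which of them have an atom in common, decide on membership; 10 non-hydrogen atoms is the largest member's size.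

What is the reactant? It is an open chain: C9 is doubly bonded to C5, C5 is singly bonded to N2, and N2 is doubly bonded to C6. What do these atoms carry? C9 bears a methyl group and one hydrogen, C5 bears a hydroxyl group, and C6 bears an amino group and another hydroxyl group. N2 bears no hydrogen and has only C5 and C6 as neighbours. Where are the two ends of the new bond? They are C9 and C6, which are linked in the reactant only through C5 and N2. C6-C9 forms between them. C5-C9 drops to a single bond, C5-N2 rises to a double bond, and C6-N2 drops to a single bond. At the saddle point, the reacting atoms form a ring of four atoms.

And what is new in the product? You now have a four-membered ring of C5, C6, C9 and N2. C9 now bears its methyl group and hydrogen alongside two ring carbons, and C6 is a saturated ring carbon carrying the amino and hydroxyl groups.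

The geometries come from B3LYP-D3(BJ)/def2-SVP; the barriers, electronic energies in the gas phase, count from the minimum at the reactant end of the path. This step's barrier reads 45.8 kcal/mol at M06-2X/def2-TZVP and 43.3 kcal/mol at ωB97M-V/def2-TZVP, a move by -2.5 kcal/mol. Over 289 steps of the class, computed alike, that change has a median of -2.1 kcal/mol; its middle eight tenths run from -2.8 kcal/mol to -1.5 kcal/mol: this step lies inside that span. What carries over to a next step computed alike is the barrier at M06-2X/def2-TZVP plus the class's median, with an allowance of 0.7 kcal/mol, as an estimate of the barrier at ωB97M-V/def2-TZVP: of the steps counted, eight of ten or more bear that out. Taken as it is, this step's barrier at M06-2X/def2-TZVP misses the one at ωB97M-V/def2-TZVP by 2.5 kcal/mol; adding the median gives 43.7 kcal/mol and leaves 0.4 kcal/mol: within the allowance. This step is one of the 289 steps counted.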